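What barrier does the methyl radical face in the step `c1c(OC)ccc(c1)-c1cccc(c1)-[c:3]1[cH:1][c:8](cc(OC)c1)OC.[CH3:9]>>c1ccc([C:3]2[C@@H:1]([C:8](C=C(OC)C=2)OC)[CH3:9])cc1-c1ccc(OC)cc1`, and how long is C1-C9 in the transition structure?

At first sight the forecaster reasoned that the step should release energy and yet need real activation, because the ring would begin to pay for its aromatic stabilisation before the new bond gave much back. The drawing shows an attack of a small carbon radical at a ring carbon of a six-membered aromatic ring. In the drawn substrate, C1 bears a hydrogen and is bonded to C3 and to C8. C3 carries the biaryl substituent, C8 carries a methoxy group, and a second methoxy group sits on the ring carbon para to C1. One new bond forms, C1-C9, and in the drawn product C1-C8 and C3-C1 are single bonds.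

Attack at C1 should put the unpaired spin on C3, C8 and the para carbon. The aryl group on C3 should delocalise that spin in a benzylic manner, which should lower the barrier somewhat relative to plain benzene. The methoxy groups were expected to offer modest stabilisation of the radical centres, but they were also expected to make the ring electron rich. The forecaster reasoned that the methyl radical would gain little polar help from such a ring. The forecaster concluded that the barrier should lie a little below that of plain benzene. An exothermic addition should have an early transition state, and the forecaster expected the forming bond C1-C9 to be long there.

Now the energies. Gas-phase electronic energy is meant, counted from the isolated molecules. Both energies and geometries come from the neural network potential OrbMol v2. For this addition the calculation yields a barrier of 6.9 kcal/mol. The blind guess of 8.0 kcal/mol for the barrier came out 1.1 kcal/mol too high. The step as a whole has a reaction energy of -20.9 kcal/mol, between the separate, relaxed molecules of the two sides. The path began from one starting conformer.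

The ring bonds at C1 are the next question. On the reactant side the computed structure has C1-C8 of length 1.40 Å in the path's first minimum and a C3-C1 distance of 1.38 Å at the path's reactant end. The saddle region shows C1-C8 measuring 1.42 Å in the transition structure and a C3-C1 distance of 1.41 Å at the saddle point. Then comes a C1-C8 distance of 1.50 Å at the path's product end, beside C3-C1 of length 1.51 Å at the product end.

The new bond itself is the remaining question. The computed structures have a C1-C9 length of 1.54 Å at the product end of the path and a C1-C9 distance of 2.20 Å at the transition state. The forecast of 2.30 Å for C1-C9 ended up 0.10 Å too long. The potential stands in for ωB97M-V in def2-TZVPD. One shift fitted to DFT on related steps raised the energy of the separated reactants by four tenths of a kcal/mol.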